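`N#Cc1ccc([C@@H:1]([C:6]#[CH:2])[O:5][CH:9]=[CH2:7])cc1`

A benzene ring carrying a cyano group para to its point of attachment sits on the reacting carbon C1 in the step `N#Cc1ccc([C@@H:1]([C:6]#[CH:2])[O:5][CH:9]=[CH2:7])cc1>>N#Cc1ccc([CH:1]=[C:6]=[CH:2][CH2:7][CH:9]=[O:5])cc1`. The step drawn here, read from left to right, is a propargyl Claisen-type [3,3]-sigmatropic rearrangement to an allene.

What is the reactant? It is the vinyl ether of a secondary propargylic alcohol. C1 bears one hydrogen, the aryl ring, the oxygen O5 and the alkyne carbon C6, and it is a stereocentre as drawn. The alkyne is terminal: C6 is triple-bonded to C2, and C2 bears one hydrogen. On the other side of O5 stands the vinyl group, in which C9 bears one hydrogen and is double-bonded to C7, a methylene end.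

Which atoms react? C2, C6, C1, O5, C9 and C7 form an open chain in the reactant, with C2 and C7 at its two ends. At the saddle point, these six reacting atoms form a ring.

Which bonds change? C7-C2 forms between the two chain ends, and O5-C1 breaks. In the same step, C9-O5 rises to a double bond, C7-C9 drops to a single bond, C1-C6 rises to a double bond, and C6-C2 drops from a triple to a double bond. The cyano group takes part in none of these changes.

What is new in the product? The product, `N#Cc1ccc([CH:1]=[C:6]=[CH:2][CH2:7][CH:9]=[O:5])cc1`, is an allene joined through the methylene C7 to an aldehyde. C6 is the central allene carbon, C1 keeps the aryl ring, and C9 is now the aldehyde carbon, with O5 as its carbonyl oxygen. The product as drawn carries no stereo mark.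

Electronic energies in the gas phase, barriers from the reactant at its lowest located minimum; both levels on geometries from B3LYP-D3(BJ)/def2-SVP. This step's barrier is 31.3 kcal/mol at M06-2X/def2-TZVP and 30.2 kcal/mol at ωB97M-V/def2-TZVP: it moves by -1.1 kcal/mol. The class's own record, 112 steps computed alike: a median move of -1.2 kcal/mol, eight of ten from -1.8 kcal/mol to -0.9 kcal/mol: this step lies inside that span. The barrier at M06-2X/def2-TZVP with the class's median added came within 0.6 kcal/mol of the barrier at ωB97M-V/def2-TZVP in eight of ten or more of these steps: allow for as much on a next step of the class. On this step itself 31.3 kcal/mol with the median added gives 30.1 kcal/mol, 0.1 kcal/mol from the 30.2 kcal/mol at ωB97M-V/def2-TZVP: within that allowance.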